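In `CC(=O)O[C:1]([CH:3]=[CH2:5])=[CH2:9]` the ester oxygen sits on C1, an internal carbon of the diene, and C3 beside it carries one hydrogen. The two ends of this diene, C5 and C9, are methylene carbons: C9 is bonded directly to C1, and C5 is bonded to C3. In `N#C[C:4](C#N)=[CH2:8]` both cyano groups sit on C4, and C8, the other alkene carbon, is a methylene end.

Which bonds can form between these two molecules? There are two orientations, and each closes a six-membered ring. Drawn as `CC(=O)O[C:1]([CH:3]=[CH2:5])=[CH2:9].N#C[C:4](C#N)=[CH2:8]>>CC(=O)O[C:1]1=[CH:3][CH2:5][CH2:8][C:4](C#N)(C#N)[CH2:9]1`, the meta path makes C5-C8 and C9-C4, with C9 standing between C1 and C4 in the ring. Drawn as `CC(=O)O[C:1]([CH:3]=[CH2:5])=[CH2:9].N#C[C:4](C#N)=[CH2:8]>>CC(=O)O[C:1]1=[CH:3][CH2:5][C:4](C#N)(C#N)[CH2:8][CH2:9]1`, the para path makes C5-C4 and C9-C8, with C4 standing across the ring from C1. On both paths C3-C1 rises to a double bond. C5-C3, C1-C9 and C4-C8 each drop to a single bond.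

What would one anticipate from the structures alone? The forecaster reasoned that the ester oxygen would make C9 the most nucleophilic diene carbon. It reasoned that the two cyano groups would make C8 the electrophilic end. The forecaster expected that the para path would pair these two carbons in its C9-C8 bond. The oxygen on C1 should then support the positive charge left in the diene, and the cyano groups should hold the negative charge on C4. The meta path should lack this match of carbons. The forecaster expected that the para path would have the clearly lower barrier.

Unless something else is named, barriers are counted from the separated molecules and given in electronic energy, in the gas phase, at ωB97M-V/def2-TZVP//B3LYP-D3(BJ)/def2-SVP. Concerning the two barriers, the blind forecast that the para path would have the lower barrier does not hold: the barrier in electronic energy above the separated molecules at ωB97M-V/def2-TZVP//B3LYP-D3(BJ)/def2-SVP in the gas phase on the meta path, 12.0 kcal/mol, and that on the para path, 11.4 kcal/mol, are about the same.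

How far have the new bonds come at each transition state? The reacting atoms form a ring of six atoms on each path. Throughout, by bond order is meant the Wiberg bond order in the IAO basis, by charge the IAO charge, at B3LYP-D3(BJ)/def2-SVP. On the meta path the optimised structure has lengths of 2.00 Å for C5-C8 and 2.63 Å for C9-C4 at the meta transition state. In this structure, at the meta transition state, C5-C8 is further along than C9-C4. On the para path the saddle point shows lengths of 2.79 Å for C5-C4 and 1.97 Å for C9-C8 at the para transition state. There, C9-C8 is further along than C5-C4 at the para transition state. For the position along the reaction coordinate, the transition state is early in both paths.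

What do the two barriers come to when set side by side? The barrier in electronic energy above the separated molecules at ωB97M-V/def2-TZVP//B3LYP-D3(BJ)/def2-SVP in the gas phase of the para path and that of the meta path lie 0.6 kcal/mol apart, which counts as about the same. In the calculation, the para path and the meta path lie too close to name a winner.

What do the two transition states show on C5 and C9? The charge on C5 at the meta transition state, -0.24 e, and that at the para transition state, -0.22 e, are about the same. Turning to C9, the charge on C9 at the para transition state, -0.29 e, is more negative than that at the meta transition state, -0.25 e. The dicyano molecule comes next. On the meta path it carries a charge of -0.21 e on C8 at the meta transition state and a charge of -0.11 e on C4. On the para path it carries a charge of -0.21 e on C8 at the para transition state and a charge of -0.13 e on C4.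

And the ring products? For these, the reaction energy in electronic energy between the separate, relaxed molecules of the two sides at ωB97M-V/def2-TZVP//B3LYP-D3(BJ)/def2-SVP in the gas phase on the meta path, -49.5 kcal/mol, and that on the para path, -49.9 kcal/mol, are about the same.

One more pair of barriers remains to be named. The calculation also comes to a 5.4 kcal/mol barrier in electronic energy above the separated molecules at B3LYP-D3(BJ)/def2-SVP in the gas phase on the meta path. Beside it stands a 4.4 kcal/mol barrier in electronic energy above the separated molecules at B3LYP-D3(BJ)/def2-SVP in the gas phase on the para path.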